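`CNC(=O)[C:8](/[CH:1]=[CH:6]/COC[CH:5]=[CH2:4])=[CH2:2]`

Start with what sits on the reacting carbons. C8 carries the methyl amide group and is bonded to C1 and to the terminal methylene C2. C6 and C5 each carry a methylene, and those two methylenes meet at an ether oxygen, so one arm ties both reacting ends into a single molecule. C2 and C4 are bare methylene ends. Two double bonds run in a row, one from C2 to C8 and one from C1 to C6, with the single bond C8-C1 between them. A third double bond, from C5 to C4, sits at the far end of the ether arm.

The step as drawn is `CNC(=O)[C:8](/[CH:1]=[CH:6]/COC[CH:5]=[CH2:4])=[CH2:2]>>CNC(=O)[C:8]1=[CH:1][C@@H:6]2COC[C@@H:5]2[CH2:4][CH2:2]1`. As drawn, from left to right, this step is an intramolecular Diels-Alder reaction. Two bonds form, C6-C5 and C2-C4. C1-C8 rises to a double bond, while C6-C1, C8-C2 and C5-C4 each drop to a single bond. The drawn product has a five-membered ring holding the ether oxygen, fused to a six-membered carbon ring.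

From these structures the forecaster reasoned that both new bonds would form in one event with no intermediate, so the path should run in one stage. The forecaster reasoned that the short ether arm would hold C6 and C5 close, so C6-C5 should form ahead of C2-C4. The two end methylenes would have to swing together across the far side of the new ring. The forecaster expected a central transition state, with both bonds partly formed. It judged the amide a mild activator and the alkene a plain one, and it guessed the barrier from that.

Now follow the path, watching C6, C5, C2 and C4. The setting, unless another is named: electronic energy, B3LYP-D3(BJ)/def2-SVP, the gas phase, with a barrier measured from the minimum at the reactant end of the path. Throughout, by bond order is meant the Wiberg bond order in the IAO basis. The gaps to look at are C6-C5 and C2-C4: 4% into the stretch of the path in which the bonds change, the electronic energy at B3LYP-D3(BJ)/def2-SVP in the gas phase stands at 7.6 kcal/mol above the minimum at the reactant end of the path; C6-C5 is 2.71 Å long (bond order 0.05), C2-C4 is 2.67 Å long (0.07).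

As for the form of the path, the blind forecast that the path would run in one stage holds: the path has a single stage. Where does the transition state lie? The transition state lies at 42% of the stretch of the path in which the bonds change. Now C6-C5 and C2-C4 once more: 42% into the stretch of the path in which the bonds change, the electronic energy at B3LYP-D3(BJ)/def2-SVP in the gas phase stands at 14.7 kcal/mol above the minimum at the reactant end of the path; C6-C5 is 2.38 Å long (bond order 0.26), C2-C4 is 2.19 Å long (0.38). The blind forecast that the transition state would be central does not hold: at the transition state the two forming bonds stand, on average, at 32% of their change in bond order; under 40% counts as early and over 60% as late, so it is early; the per cent of the stretch measures something else, the place on the way.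

Do C6-C5 and C2-C4 change together or one after the other? C6-C5 is half changed at 57% of the stretch of the path in which the bonds change, and C2-C4 is half changed at 49% of that stretch. The blind forecast that C6-C5 would change before C2-C4 along the path has the numbers leaning against it: they put C2-C4 ahead, though not by enough on every measure for a firm call.

The climb to the saddle point comes out as a 20.0 kcal/mol barrier in electronic energy above the minimum at the reactant end of the path at ωB97M-V/def2-TZVP//B3LYP-D3(BJ)/def2-SVP in the gas phase. Beside it stands a 14.7 kcal/mol barrier in electronic energy above the minimum at the reactant end of the path at B3LYP-D3(BJ)/def2-SVP in the gas phase. The blind forecast of 23.0 kcal/mol for the barrier in electronic energy above the minimum at the reactant end of the path at B3LYP-D3(BJ)/def2-SVP in the gas phase lies 8.3 kcal/mol over the calculated value.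

At 42% of the stretch of the path in which the bonds change, the path is not yet at its end: the energy there lies 57.0 kcal/mol above the minimum at the product end of the path. The step comes out at a -42.3 kcal/mol reaction energy in electronic energy between the minima at the two ends of the path at B3LYP-D3(BJ)/def2-SVP in the gas phase.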